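`C[Si](C)(C)[C@H:5]1[CH:9]=[CH:3][O:2]1>>C[Si](C)(C)/[CH:5]=[CH:9]/[CH:3]=[O:2]`

`F[C@@H:5]1[CH:9]=[CH:3][O:2]1>>F/[CH:5]=[CH:9]/[CH:3]=[O:2]`

The two reactions drawn here belong to one class: read from left to right, each is a four-electron ring opening of a 2H-oxete.

Same in the trimethylsilyl member and the fluoro member: a four-membered ring runs O2, C3, C9, C5 and back to O2, with a double bond between C3 and C9. C5 is the one saturated ring carbon, and it carries a hydrogen and the group that differs. One bond breaks, O2-C5, and the ring opens. No new bond forms between atoms that were unconnected. Along the remaining chain, O2-C3 rises to a double bond, C9-C5 rises to a double bond, and C3-C9 drops to a single bond. The one change between the reactions is the group on C5, an atom that loses a bond: a trimethylsilyl group, attached through silicon, in the trimethylsilyl member, and a fluorine atom in the fluoro member. Each product is an open-chain aldehyde with C3 as the carbonyl carbon, and its new alkene is drawn trans.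

Both members' barriers are counted from the reactant at its lowest located minimum; the geometries come from B3LYP-D3(BJ)/def2-SVP for both levels; all barriers here are electronic energies in the gas phase; two barriers that lie 1.0 kcal/mol or less apart count as too close to call.

At B3LYP-D3(BJ)/def2-SVP the barrier is 25.4 kcal/mol for the trimethylsilyl member and 18.5 kcal/mol for the fluoro member; the gap is 6.9 kcal/mol, and the lower barrier is the fluoro member's.

At ωB97M-V/def2-TZVP one finds a barrier of 28.3 kcal/mol for the trimethylsilyl member and of 21.5 kcal/mol for the fluoro member; between the two lies a gap of 6.8 kcal/mol, the fluoro member being the lower.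

The trimethylsilyl member's barrier moves by +2.9 kcal/mol from B3LYP-D3(BJ)/def2-SVP to ωB97M-V/def2-TZVP, the fluoro member's by +3.0 kcal/mol; the fluoro member's barrier less the trimethylsilyl member's makes a gap of -6.9 kcal/mol before the change and of -6.8 kcal/mol after, a move of 0.1 kcal/mol.

Across 368 counted pairs of 264 reactions in this class, the median size of a barrier's move is 3.5 kcal/mol, that of a gap's move 0.3 kcal/mol; 1.5 kcal/mol or less holds for eight of ten gaps; of the 296 pairs whose gap is called at B3LYP-D3(BJ)/def2-SVP, the order is kept at ωB97M-V/def2-TZVP by 279, turned round by none and too close to call for 17; this pair is among those counted.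

If a further pair of this class is in question, the gap at B3LYP-D3(BJ)/def2-SVP stands for the gap at ωB97M-V/def2-TZVP, give or take 1.5 kcal/mol in eight cases of ten; a barrier by itself moves by 3.5 kcal/mol in the median, at least twice as far as a gap (0.3 kcal/mol); these numbers leave aside how near either level comes to the truth.

This pair's own move of the gap, 0.1 kcal/mol, lies within the 1.5 kcal/mol of eight in ten; the fluoro member has the lower barrier at B3LYP-D3(BJ)/def2-SVP and at ωB97M-V/def2-TZVP alike: the order holds.

How often such an estimate holds was counted on some computed cases of the class; for further cases it may hold less often.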